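Could you walk me through this step, `S(CC[S:2][CH:8]Cc1ccccc1)c1ccccc1.O(C)C([CH:4]=[CH2:5])=O>>c1(ccccc1)C[C@@H:8]([CH2:5][CH:4]C(OC)=O)[S:2]CCSc1ccccc1`: how long is C8-C5 at the saddle, and how high does the barrier lie?

On seeing the structures the forecaster reasoned that the radical at C8 would attack the unsubstituted terminal carbon C5 of the acrylate. As drawn, the step is an addition of a carbon radical to an alkene that carries an acceptor group.

Let us read the drawing. C8 carries a benzyl group and S2, and S2 is joined through two methylene carbons to a second sulfur with a phenyl ring. In the acrylate, C5 is the methylene end and C4 carries the ester group.

Now the forecaster's argument, one thought at a time. It reasoned that sulfur should stabilise the radical and also make it nucleophilic. It expected charge transfer into the electron-poor acrylate to help the transition state. The forecaster judged that a sigma bond replacing a pi bond should make the step clearly exothermic, and that this would point to an early transition state with a long forming bond. It also expected a stabilised radical to give a later transition state than a simple alkyl radical would. The forecaster concluded that C8-C5 should be long at the saddle point, a little beyond what the early picture alone would give, but that last inference is mistaken, as a later transition state means a shorter forming bond.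

For the barrier, the forecaster assumed that the flexible substrate would bind the acrylate through dispersion and stacking. It expected part of that binding to be lost at the tightly oriented transition state, so that the barrier from the bound partners should be clearly above one from separated partners.

Now to the calculation, with the one new bond. C8-C5 joins the radical carbon to the methylene end. The product has C8-C5 of length 1.54 Å at the path's end, and the transition state has C8-C5 measuring 2.24 Å at the saddle point. The guess of 2.30 Å for C8-C5 came out 0.06 Å too long.

Next, the double bond of the acrylate. C5-C4 turns into a single bond in the product as drawn. The reactant has C5-C4 at 1.32 Å at the reactant end of the path, the transition state a C5-C4 distance of 1.36 Å in the transition structure and the product a C5-C4 distance of 1.49 Å at the end of the path.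

Beside the radical carbon stands the bond to sulfur. For C8-S2 the reactant has C8-S2 at 1.71 Å at the path's reactant end, the transition state a C8-S2 distance of 1.72 Å at the saddle and the product a C8-S2 distance of 1.82 Å at the path's end.

That brings us to the energies. Counting starts at the two partners' complex, in gas-phase electronic energy. Behind both geometries and energies stands a neural network potential, OrbMol v2.

The step comes with a -20.0 kcal/mol reaction energy between the minima at either end. Your other question was the height, and here this step has a barrier of 6.7 kcal/mol. The blind guess of 9.5 kcal/mol for the barrier turned out 2.8 kcal/mol too high. The start is one located arrangement of the partners, in one conformer, which need not be the lowest. The potential was built to copy ωB97M-V/def2-TZVPD.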